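`C1CC1[C:9]#[N+:2][O-:6].CS[CH:4]=[CH2:3]`

Two bonds have to be made in this reaction: C9-C4 forms and O6-C3 forms. No bond is broken outright. The partners are `C1CC1[C:9]#[N+:2][O-:6]`, in which a cyclopropyl group sits on C9 and the chain C9, N2, O6 carries a formal positive charge on N2 and a formal negative charge on O6, and `CS[CH:4]=[CH2:3]`, in which the methylthio group sits on C4 and C3 is an unsubstituted methylene end. The product is `CS[C@H:4]1[C:9](C2CC2)=[N:2][O:6][CH2:3]1`. As drawn, it contains a ring of five atoms, C4, C9, N2, O6 and C3, with the cyclopropyl group still on C9 and the methylthio group still on C4. In the drawn structures the triple bond C9-N2 drops to a double bond, and the double bond C4-C3 drops to a single bond. The carbon end of the three-atom chain thus joins the sulfur-bearing carbon of the alkene, and the oxygen end joins the methylene carbon. At the transition state the reacting atoms form a ring of five atoms.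

Several questions are open once the structures are laid out. Does the ring close in a single passage over one barrier, or is there a halt on the way? Where on the path does the transition state lie? How far has each of the two new bonds come at a given point? How high is the barrier?

Two conventions are needed for the answers. For the energies, the level is B3LYP-D3(BJ)/def2-SVP in the gas phase and the energies are given in electronic energy, unless something else is named; a barrier is counted from the complex of the two partners. For the bonds, by bond order is meant the Wiberg bond order in the IAO basis, by charge the IAO charge.

As to the shape of the profile, the path runs in one stage. The path can then be followed from the reactant end, with attention on the two gaps that have to close, the one between C9 and C4 and the one between O6 and C3. On the reactant side of the summit, 25% into the stretch of the path in which the bonds change, the electronic energy at B3LYP-D3(BJ)/def2-SVP in the gas phase stands at 17.6 kcal/mol above the complex of the two partners; C9-C4 is 2.30 Å long (bond order 0.19), O6-C3 is 2.37 Å long (0.16).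

The next thing to locate is the summit itself. In the calculation, the transition state comes at 36% of the stretch of the path in which the bonds change, and judged by how far the bond changes have come, the transition state is early.

What remains on the product side is the closing of the ring, and the same two distances and bond orders are the quantities to watch there. For the carbon-carbon bond, C9-C4 is half changed at 48% of the stretch of the path in which the bonds change. For the carbon-oxygen bond, O6-C3 is half changed at 54% of that stretch. Beyond both of these marks, 74% into the stretch of the path in which the bonds change, the electronic energy at B3LYP-D3(BJ)/def2-SVP in the gas phase stands at 2.8 kcal/mol below the complex of the two partners; C9-C4 is 1.72 Å long (bond order 0.83), O6-C3 is 1.92 Å long (0.68).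

The last question is the height of the summit. The optimised saddle point corresponds to a barrier of 18.8 kcal/mol in electronic energy above the complex of the two partners at B3LYP-D3(BJ)/def2-SVP in the gas phase. A single-point energy on the same geometries yields a barrier of 21.0 kcal/mol in electronic energy above the complex of the two partners at ωB97M-V/def2-TZVP//B3LYP-D3(BJ)/def2-SVP in the gas phase.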